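Start with the groups around the reacting atoms, and keep this drawing in front of you: `C1C[C:4](=[O+:9][O-:7])C1.FC(F)(F)CC[SH:6]>>FC(F)(F)CC[S:6][C:4]1([O:9][OH:7])CCC1`. The step drawn here, read from left to right, is an addition of the S-H bond of a single thiol molecule across a carbonyl oxide, computed in the gas phase. On the left you have two molecules. The first holds a four-membered ring of carbons. One ring carbon is C4, and what does it carry? A double bond to O9, with two ring methylene groups as its other neighbours. O9 bears the formal positive charge and is bonded to O7, the terminal oxygen, which bears the formal negative charge. The second molecule is the thiol. Its S6 bears H6 and a chain of two methylene groups that ends in a trifluoromethyl group. And on the right? One neutral molecule, with no formal charges. C4-S6 forms and O7-H6 forms, two new bonds, while S6-H6 breaks: H6 passes from S6 to O7. C4-O9 drops to a single bond. What does C4 carry now? Four single bonds: to S6, to O9 and to its two ring neighbours. O9, O7 and H6 make up a hydroperoxy group on C4, and S6 links C4 to the fluorinated chain. One set of geometries, optimised at B3LYP-D3(BJ)/def2-SVP, serves both levels; the comparison is of electronic energies in the gas phase; each reaction energy is taken between the separate, relaxed molecules of the two sides. From M06-2X/def2-TZVP to ωB97M-V/def2-TZVP this step's reaction energy goes from -51.1 kcal/mol to -50.3 kcal/mol: the reaction energy shifts by +0.8 kcal/mol. Among the 92 steps counted for this class, the same change of level shifts the reaction energy by +0.9 kcal/mol in the median, by +0.7 kcal/mol to +1.2 kcal/mol in eight of ten; this step is among those counted and lies inside that span. For a further step of this class, its reaction energy at M06-2X/def2-TZVP plus 0.9 kcal/mol stands for the one at ωB97M-V/def2-TZVP, allowing 0.3 kcal/mol, as far as that span reaches from the median; the margin is on the shift between the two levels alone, not on how accurate either level is. This step by the rule: -51.1 kcal/mol plus 0.9 kcal/mol comes to -50.2 kcal/mol, where ωB97M-V/def2-TZVP gives -50.3 kcal/mol, a gap of 0.1 kcal/mol, inside the margin; without the median shift the two values lie 0.8 kcal/mol apart.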